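You asked me: when one saddle point is quoted with several barriers, what does "the barrier" of this step actually mean?

Let us start with the step as drawn: `CO[B-:6](OC)([CH:9]1OCCO1)[N:5](C)[Cl:4]>>CO[B:6](OC)[N:5](C)[CH:9]1OCCO1.[Cl-:4]`. On the left, B6 carries a formal negative charge and four groups: two methoxy groups, N5 and C9. Besides B6, N5 bears a methyl group and Cl4. C9 stands in a ring, between two oxygen atoms. That ring has five members. On the right, B6 is neutral and holds three groups: the two methoxy groups and N5. C9 now sits on N5, and chloride stands alone. Reading the two sides against each other, C9-N5 forms, C9-B6 breaks and N5-Cl4 breaks.

As drawn, from left to right, this step is a shift of carbon from boron to nitrogen with loss of chloride.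

Three questions are open. How high is the pass between these two ends? Does the number depend on the kind of energy we quote? And where does the path lead?

To put a number on the pass, we need a convention: unless something else is named, barriers are counted from the reactant at its lowest located minimum and given in electronic energy, in a conductor-like polarizable continuum model of tetrahydrofuran, at ωB97M-V/def2-TZVP//B3LYP-D3(BJ)/ma-def2-SVP (with p functions on hydrogen); the geometries were optimised in that medium too. For this step the calculation finds a barrier of 19.7 kcal/mol at ωB97M-V/def2-TZVP//B3LYP-D3(BJ)/ma-def2-SVP (with p functions on hydrogen) in a conductor-like polarizable continuum model of tetrahydrofuran, in electronic energy, above the reactant at its lowest located minimum.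

Keep that value in mind as the starting point, because we now walk from one kind of energy to the next, always for the same saddle point. What do we get once zero-point energy enters? The same saddle point then stands at a barrier of 19.4 kcal/mol at ωB97M-V/def2-TZVP//B3LYP-D3(BJ)/ma-def2-SVP (with p functions on hydrogen) in a conductor-like polarizable continuum model of tetrahydrofuran, in electronic energy with zero-point energy, above the reactant at its lowest located minimum.

The enthalpy of activation is the heat content of the saddle point minus the heat content of the reactant, at constant pressure. Its computed value is a barrier of 19.0 kcal/mol at ωB97M-V/def2-TZVP//B3LYP-D3(BJ)/ma-def2-SVP (with p functions on hydrogen) in a conductor-like polarizable continuum model of tetrahydrofuran, in enthalpy, above the reactant at its lowest located minimum.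

Now for free energy, and here there are choices to make. The harmonic treatment yields a barrier of 20.4 kcal/mol at ωB97M-V/def2-TZVP//B3LYP-D3(BJ)/ma-def2-SVP (with p functions on hydrogen) in a conductor-like polarizable continuum model of tetrahydrofuran, in free energy (harmonic, 1 atm), above the reactant at its lowest located minimum. How does the treatment of the low modes enter? With the low modes after Grimme, the calculation has a barrier of 19.8 kcal/mol at ωB97M-V/def2-TZVP//B3LYP-D3(BJ)/ma-def2-SVP (with p functions on hydrogen) in a conductor-like polarizable continuum model of tetrahydrofuran, in free energy (low modes after Grimme, 1 atm), above the reactant at its lowest located minimum.

What remains is the standard state. The harmonic treatment now comes to a barrier of 20.4 kcal/mol at ωB97M-V/def2-TZVP//B3LYP-D3(BJ)/ma-def2-SVP (with p functions on hydrogen) in a conductor-like polarizable continuum model of tetrahydrofuran, in free energy (harmonic, 1 M), above the reactant at its lowest located minimum. The low modes after Grimme come to a barrier of 19.8 kcal/mol at ωB97M-V/def2-TZVP//B3LYP-D3(BJ)/ma-def2-SVP (with p functions on hydrogen) in a conductor-like polarizable continuum model of tetrahydrofuran, in free energy (low modes after Grimme, 1 M), above the reactant at its lowest located minimum.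

That leaves the third question, where the path leads.

The step comes with a reaction energy of -72.2 kcal/mol at ωB97M-V/def2-TZVP//B3LYP-D3(BJ)/ma-def2-SVP (with p functions on hydrogen) in a conductor-like polarizable continuum model of tetrahydrofuran, in electronic energy, between the minima at the two ends of the path.

The same path shows a reaction energy of -79.0 kcal/mol at B3LYP-D3(BJ)/ma-def2-SVP (with p functions on hydrogen) in a conductor-like polarizable continuum model of tetrahydrofuran, in electronic energy, between the minima at the two ends of the path.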